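The isobutyl member is drawn as `CC(C)C[C:8]([C:9](C)=[O:4])=[C:10]=[O:7].C[CH:1]=[O:5]>>CC(C)C[C:8]1=[C:9](C)[O:4][C@@H:1](C)[O:5][C:10]1=[O:7]`, the dimethoxymethyl member as `COC(OC)[C:8](=[C:10]=[O:7])[C:9](C)=[O:4].C[CH:1]=[O:5]>>COC(OC)[C:8]1=[C:9](C)[O:4][C@H:1](C)[O:5][C:10]1=[O:7]`.

Taken from left to right as drawn, each of the two reactions is a [4+2] cycloaddition of an alpha-oxoketene with a carbonyl compound to a 1,3-dioxin-4-one.

Common to both reactions are the aldehyde partner, acetaldehyde, and the labelled atoms at which bonds change. On the left-hand side of each stand two separate molecules: acetaldehyde, with its carbonyl bond C1-O5, and an alpha-oxoketene, in which C8 carries the acetyl carbon C9 with its oxygen O4 and the ketene carbon C10 with its oxygen O7. On the right-hand side of each stands one molecule. Its ring has six members. The bond changes are the same in the isobutyl member and the dimethoxymethyl member. The right-hand side has two new single bonds, O4-C1 and C10-O5. C1-O5, O4-C9 and C8-C10 each drop to a single bond, and C9-C8 rises to a double bond. The one group that is changed stands on C8: an isobutyl group in the isobutyl member, a dimethoxymethyl group in the dimethoxymethyl member. On the left-hand side it sits on C8, an atom whose bonds change, between C9 and C10. On the right-hand side it sits on the same atom, now a ring carbon, at one end of the C9-C8 double bond.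

For both members the reaction energy is taken between the separate, relaxed molecules of the two sides, right-hand side less left-hand side; the four numbers rest on the structures optimised at B3LYP-D3(BJ)/def2-SVP; which member has the lower, that is the more negative, reaction energy is said only for differences above 1.0 kcal/mol; what is compared throughout is the electronic reaction energy in the gas phase.

For the reaction energy at B3LYP-D3(BJ)/def2-SVP the calculation returns -34.2 kcal/mol for the isobutyl member and -35.4 kcal/mol for the dimethoxymethyl member: the dimethoxymethyl member is lower in reaction energy by 1.2 kcal/mol.

The isobutyl member's reaction energy at B3LYP-D3(BJ)/def2-TZVP amounts to -26.6 kcal/mol, the dimethoxymethyl member's to -27.2 kcal/mol; the two differ by 0.6 kcal/mol: too close to call.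

The difference, the dimethoxymethyl member's reaction energy less the isobutyl member's, is what a formal exchange would cost or give: the dimethoxymethyl member's reaction forwards together with the isobutyl member's backwards.

Between B3LYP-D3(BJ)/def2-SVP and B3LYP-D3(BJ)/def2-TZVP the shifts in reaction energy are +7.6 kcal/mol for the isobutyl member, +8.2 kcal/mol for the dimethoxymethyl member: the difference goes from -1.2 kcal/mol to -0.6 kcal/mol, a change of 0.6 kcal/mol.

From 470 reactions of this class 828 pairs were formed and counted: 0.5 kcal/mol is the median size of a difference's change, 7.5 kcal/mol that of a reaction energy's shift; in eight pairs out of ten the change is 1.0 kcal/mol or less; for the 555 pairs that can be ranked at B3LYP-D3(BJ)/def2-SVP, the ranking at B3LYP-D3(BJ)/def2-TZVP is the same in 506, reversed in none and too close to call in 49; the pairs counted for the class include this pair.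

Given a further pair from this class, the difference at B3LYP-D3(BJ)/def2-SVP serves as the estimate at B3LYP-D3(BJ)/def2-TZVP, to within 1.0 kcal/mol eight times out of ten; in 506 of the 555 ranked pairs the lower member stays the same; a difference changes by 0.5 kcal/mol in the median, a reaction energy on its own shifts by 7.5 kcal/mol: at least twice as much; what is measured is the change of level, not the error of either level.

In this pair the difference changes by 0.6 kcal/mol, within the rule's 1.0 kcal/mol; and a ranking is possible at B3LYP-D3(BJ)/def2-SVP (the dimethoxymethyl member lower) but not at B3LYP-D3(BJ)/def2-TZVP.

How often such an estimate holds was counted on some computed cases of the class; for further cases it may hold less often.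

The reaction energies are better taken from ωB97M-V/def2-TZVP, which on the same geometries gives -33.7 kcal/mol for the isobutyl member and -34.3 kcal/mol for the dimethoxymethyl member.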